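`C[Se@@:6](=[O:3])[CH2:8][CH2:1]c1ccoc1>>C[Se:6][OH:3].c1cc([CH:1]=[CH2:8])co1`

`CC(=O)N[CH2:1][CH2:8][Se@@:6](C)=[O:3]>>CC(=O)N[CH:1]=[CH2:8].C[Se:6][OH:3]`

The two reactions drawn here belong to one class: read from left to right, each is a selenoxide syn elimination.

In both reactions the reacting core is the same: a selenium atom, Se6, carries a methyl group and the oxygen O3 and is joined to the methylene carbon C8, and C8 is bonded to C1, which holds the hydrogen H1. In one step the H1-O3 bond forms, the H1-C1 and C8-Se6 bonds break, Se6-O3 drops to a single bond, and C1-C8 rises to a double bond. The one group that differs sits directly on C1, the atom at which the H1-C1 bond breaks. In the 3-furyl member this group is a five-membered furan ring of four carbons and one oxygen, attached through a ring carbon that is not adjacent to the ring oxygen. In the acetamido member it is a nitrogen bonded to C1, and that nitrogen carries one hydrogen and an acetyl group. Each reaction gives two molecules. One is the same for both members: Se6 bonded to the methyl group and to O3, with the former H1 on O3. The other is the alkene of C1 and C8, with the furan ring on C1 in the 3-furyl member and the acetamido group on C1 in the acetamido member.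

Both kinds of energy are computed on one set of geometries, optimised at B3LYP-D3(BJ)/def2-SVP, with the harmonic frequencies from there; at 1.0 kcal/mol or less a gap counts as too close to call; the level and the medium stay the same throughout: B3LYP-D3(BJ)/def2-SVP, in the gas phase; both members' barriers are counted from the reactant at its lowest located minimum; the free energies are for 298.15 K, each molecule taken as an ideal gas at 1 atm.

In electronic energy the calculation gives 19.6 kcal/mol for the 3-furyl member and 22.0 kcal/mol for the acetamido member: the two lie 2.4 kcal/mol apart, and the 3-furyl member has the lower barrier.

In free energy the barrier is 15.5 kcal/mol for the 3-furyl member and 18.0 kcal/mol for the acetamido member: the 3-furyl member has the lower barrier, by 2.5 kcal/mol.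

Between electronic energy and free energy the two barriers move by -4.1 kcal/mol (the 3-furyl member) and -4.0 kcal/mol (the acetamido member); the acetamido member's barrier less the 3-furyl member's makes a gap of +2.4 kcal/mol before the change and of +2.5 kcal/mol after, a move of 0.1 kcal/mol.

Taking the counted pairs of the class together, 76 pairs of 74 reactions, a gap moves by 0.4 kcal/mol in the median where a barrier moves by 3.9 kcal/mol (sizes alone), and by 0.9 kcal/mol or less in eight pairs of ten; the order that is called in electronic energy, in 50 pairs, stands in free energy in 40, is turned round in 1 and is too close to call in 9; the class's count takes in this pair too.

When a further pair of the class is taken up, the gap in electronic energy carries over to free energy as it is, within 0.9 kcal/mol in eight cases of ten; the barriers themselves move at least twice as far: 3.9 kcal/mol in the median against 0.4 kcal/mol; none of these numbers says how accurate the harmonic treatment is.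

Here the gap moves by 0.1 kcal/mol, which is within the allowance of 0.9 kcal/mol; and the order stands: the lower barrier is the 3-furyl member's in electronic energy and in free energy.

How often such an estimate holds was counted on some computed cases of the class; for further cases it may hold less often.

Outside that comparison, on the same geometries, the more reliable ωB97M-V/def2-TZVP gives electronic barriers of 26.3 kcal/mol for the 3-furyl member and 30.0 kcal/mol for the acetamido member.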